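Which groups sit on or next to the reacting atoms of `S=C1NC(=O)/C(S1)=C\c1cc(c[c:3]c1OC[CH:2]=[CH2:4])OC`? C3 is a ring carbon drawn with no hydrogen, and it stands next to the ring carbon that bears the ether oxygen. That oxygen carries an allyl group. Its alkene carbons are C2, the inner one, and C4, the terminal methylene.

Which bonds have to change? The product is `N1C(=S)S/C(C1=O)=C/c1cc(OC)c[c:3]2c1OC[CH:2][CH2:4]2`. The new bond C4-C3 forms, C4-C2 falls to a single bond, and the open valence sits on C2 in the product. The drawing shows an attack of an aryl radical on an allyl group that closes a six-membered ring.

What would one expect from these structures? The forecaster reasoned that the aryl radical would be very reactive. It argued that trading a pi bond for a strong bond to a ring carbon should release a great deal of energy. That driving force should give a low barrier and a long forming bond at the saddle point. The forecaster judged that the short tether should make it hard for the radical orbital to reach C4, and that difficulty should add to the barrier. Twisting the allyl group should also cost some conjugation of the oxygen with the ring.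

How far apart are the reacting atoms at the transition state? The alkene bond in the reactant gives the reference, with C4-C2 of length 1.32 Å at the path's start. The saddle point has C4-C3 of length 2.32 Å in the transition state and C4-C2 measuring 1.34 Å at the transition state. The guess of 2.32 Å for C4-C3 turned out right to the printed digit. The product has C4-C3 at 1.51 Å at the path's end and C4-C2 measuring 1.48 Å at the product end.

How high is the barrier? Here the zero is the reactant-side minimum, with gas-phase electronic energy. Both geometries and energies stem from OrbMol v2 (a neural network potential). The ring closure faces a 7.1 kcal/mol barrier. The blind forecast of 7.5 kcal/mol for the barrier came out 0.4 kcal/mol too high. One initial conformer underlies the barrier.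

Where does the step finish? The calculation reports a -38.5 kcal/mol reaction energy between the minima at either end. The potential was trained to match ωB97M-V in def2-TZVPD.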